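What has to be made and what has to be broken in `COC(C)(C)[C:6]#[CH:2].C[BH:3]C>>COC(C)(C)/[CH:6]=[CH:2]/[B:3](C)C`?

As drawn, from left to right, this step is a hydroboration of an alkyne by a free monomeric borane, boron and hydrogen adding to one side over four centres.

Two bonds are new on the product side, C2-B3 and C6-H3, and one is gone, B3-H3. Two molecules stand on the left and one on the right. The alkyne is `COC(C)(C)[C:6]#[CH:2]`, a terminal alkyne: C2 is its end carbon and carries one hydrogen, and C6 is its inner carbon, joined to C2 by a triple bond. Beyond the triple bond, C6 carries a carbon that bears two methyl groups and a methoxy group. The borane is `C[BH:3]C`, dimethylborane: B3 has three bonds, to two methyl groups and to the hydrogen H3. The product is `COC(C)(C)/[CH:6]=[CH:2]/[B:3](C)C`, an alkenylborane in which C2-C6 is a double bond. In it, C2 carries its own hydrogen and B3, and boron has three bonds again, this time to two methyl groups and to C2. H3 passes from B3 to C6, which in the product carries the former H3 and the carbon with the methoxy group. As drawn, that carbon and B3 stand on opposite sides of the double bond.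

The geometries come from B3LYP-D3(BJ)/def2-SVP and stay the same at both levels; the energies are electronic, in the gas phase; a reaction energy is the difference between the separate, relaxed molecules of the two sides. The reaction energy of this step is -49.8 kcal/mol at M06-2X/def2-TZVP, -51.6 kcal/mol at ωB97M-V/def2-TZVP: the reaction energy shifts by -1.8 kcal/mol. For this class (104 counted steps), the shift has its median at -1.9 kcal/mol; -2.3 kcal/mol to -1.4 kcal/mol holds eight of ten; this step, one of those counted, lies inside that span. On a further step of the class, the estimate of the reaction energy at ωB97M-V/def2-TZVP is the value at M06-2X/def2-TZVP less 1.9 kcal/mol, allowing 0.5 kcal/mol, that span's farthest reach from its median; the margin is on the shift between the two levels alone, not on how accurate either level is. Worked on this step, -49.8 kcal/mol less 1.9 kcal/mol makes -51.7 kcal/mol; the calculation at ωB97M-V/def2-TZVP has -51.6 kcal/mol, 0.1 kcal/mol away, inside the margin.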